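`CO[C:5]1=[C:4](O[Si](C)(C)C)[CH2:9][C:3](=O)[O:8][CH2:6]1`

What changes in the loss of carbon dioxide from this ring when the trimethylsiloxy group is replaced by a methoxycarbonyloxy group?

Start with what both reactions share. Each begins from a six-membered ring that holds one oxygen atom and one carbon-carbon double bond. The ring runs through C3, O8, C6, C5, C4 and C9, with a methoxy group on C5 and a carbonyl oxygen on C3. Here are the trimethylsiloxy member, `CO[C:5]1=[C:4](O[Si](C)(C)C)[CH2:9][C:3](=O)[O:8][CH2:6]1`, and the methoxycarbonyloxy member, `COC(=O)O[C:4]1=[C:5](OC)[CH2:6][O:8][C:3](=O)[CH2:9]1`.

The same bonds change in both. C9-C3 and C6-O8 break, and O8-C3 rises to a double bond as carbon dioxide leaves. C9-C4 and C5-C6 rise to double bonds, and C4-C5 drops to a single bond. For the trimethylsiloxy member, the whole step reads `CO[C:5]1=[C:4](O[Si](C)(C)C)[CH2:9][C:3](=O)[O:8][CH2:6]1>>CO[C:5]([C:4](O[Si](C)(C)C)=[CH2:9])=[CH2:6].O=[C:3]=[O:8]`.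

The one difference is the group on C4. That atom loses no neighbour in the step, and it is bonded to C9, which loses C3. Two questions are open. How high is each barrier, and what do the transition states look like?

The level is ωB97M-V/def2-TZVP//B3LYP-D3(BJ)/def2-SVP in the gas phase and the energies are given in electronic energy, unless something else is named; a barrier is counted from the reactant at its lowest located minimum. For the barrier, going from the trimethylsiloxy member to the methoxycarbonyloxy member raises the barrier in electronic energy above the reactant at its lowest located minimum at ωB97M-V/def2-TZVP//B3LYP-D3(BJ)/def2-SVP in the gas phase by 10.3 kcal/mol, from 36.6 kcal/mol to 46.9 kcal/mol.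

Now the transition states. By bond order is meant the Wiberg bond order in the IAO basis, by charge the IAO charge, at B3LYP-D3(BJ)/def2-SVP. C9-C3 begins at the neighbour of C4, and the other breaking bond is C6-O8. Which of the two has come further? C6-O8 is further along than C9-C3 at the transition state of the trimethylsiloxy member, and at the transition state of the methoxycarbonyloxy member, C6-O8 is further along than C9-C3.

How evenly do the bonds change? The synchronicity at the transition state of the trimethylsiloxy member, 0.48, is smaller than that at the transition state of the methoxycarbonyloxy member, 0.63. As for the place on the path, the transition state is central in both members. Setting the members side by side, the two members are about the same in the mean share of their change in bond order that the two breaking bonds have made, the charge on C9, the charge on C6 and the charge on C3, all at the transition state.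

O8 parts from C6 and stays on C3. What charge does it carry? The charge on O8 at the transition state of the trimethylsiloxy member, -0.47 e, is more negative than that at the transition state of the methoxycarbonyloxy member, -0.43 e.

Where does the step end, once the diene and carbon dioxide have separated? The reaction energy in electronic energy between the separate, relaxed molecules of the two sides at ωB97M-V/def2-TZVP//B3LYP-D3(BJ)/def2-SVP in the gas phase for the trimethylsiloxy member, -3.7 kcal/mol, is lower than that for the methoxycarbonyloxy member, -1.1 kcal/mol.

Finally, a second look at the barriers: the barrier in electronic energy above the reactant at its lowest located minimum at B3LYP-D3(BJ)/def2-SVP in the gas phase for the methoxycarbonyloxy member, 40.9 kcal/mol, is higher than that for the trimethylsiloxy member, 30.8 kcal/mol.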